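I read the groups off the drawing: `c1coc([CH:1]=[CH2:5])n1.O=[N+]([O-])c1ccc([C:4](=[O:9])[O:10][OH:2])cc1>>c1coc([C@@H:1]2[CH2:5][O:2]2)n1.O=[N+]([O-])c1ccc([C:4]([OH:9])=[O:10])cc1`.

C1 carries the oxazole ring, bonded to the ring carbon between nitrogen and oxygen. C5 is the methylene end of the double bond. O2 is the outer peroxy oxygen and holds H2. O10 joins O2 to C4, and C4 also carries the carbonyl oxygen O9. A nitro group sits para on the benzene ring.

The step drawn here, read from left to right, is an epoxidation of an alkene by a peracid (the Prilezhaev reaction).

I commit to what the drawing demands. C5-O2 forms and C1-O2 forms. O2-O10 breaks and O2-H2 breaks. H2-O9 forms.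

How hard should that be? The forecaster judged the oxazole ring mildly electron-withdrawing, so it expected a slower oxygen transfer. It expected the nitro group to make the peroxide oxygen more electrophilic and to lower the barrier. The forecaster reasoned that these two effects would roughly offset. For the reaction energy, the forecaster reasoned that a weak oxygen-oxygen bond would be traded for two new carbon-oxygen bonds. It expected an exothermic step, with some cost for the lost conjugation.

Now I need numbers. Energies are given in electronic energy at ωB97M-V/def2-TZVP//B3LYP-D3(BJ)/def2-SVP in the gas phase and a barrier is counted from the separated molecules, unless something else is named. The calculation gives a barrier of 24.0 kcal/mol in electronic energy above the separated molecules at ωB97M-V/def2-TZVP//B3LYP-D3(BJ)/def2-SVP in the gas phase. The blind forecast of 17.0 kcal/mol for the barrier in electronic energy above the separated molecules at ωB97M-V/def2-TZVP//B3LYP-D3(BJ)/def2-SVP in the gas phase proved 7.0 kcal/mol too low.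

I go through the kinds of energy one at a time. Next I take a barrier of 23.9 kcal/mol in electronic energy with zero-point energy above the separated molecules at ωB97M-V/def2-TZVP//B3LYP-D3(BJ)/def2-SVP in the gas phase. Then I write down a barrier of 23.9 kcal/mol in enthalpy above the separated molecules at ωB97M-V/def2-TZVP//B3LYP-D3(BJ)/def2-SVP in the gas phase.

The free energy of activation is the difference in Gibbs free energy between the saddle point and the starting molecules at a stated temperature and standard state.

I place a barrier of 34.8 kcal/mol in free energy (harmonic, 1 atm) above the separated molecules at ωB97M-V/def2-TZVP//B3LYP-D3(BJ)/def2-SVP in the gas phase. The treatment of the low modes brings a barrier of 36.9 kcal/mol in free energy (low modes after Grimme, 1 atm) above the separated molecules at ωB97M-V/def2-TZVP//B3LYP-D3(BJ)/def2-SVP in the gas phase. The standard state is the next choice, and I note a barrier of 32.9 kcal/mol in free energy (harmonic, 1 M) above the separated molecules at ωB97M-V/def2-TZVP//B3LYP-D3(BJ)/def2-SVP in the gas phase. With both choices made, I arrive at a barrier of 35.1 kcal/mol in free energy (low modes after Grimme, 1 M) above the separated molecules at ωB97M-V/def2-TZVP//B3LYP-D3(BJ)/def2-SVP in the gas phase.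

Now I keep the geometries and swap the method. On the geometries optimised at B3LYP-D3(BJ)/def2-SVP, the saddle point's and those of the minima on both sides, the barrier in electronic energy above the separated molecules in the gas phase comes to 11.6 kcal/mol at B3LYP-D3(BJ)/def2-SVP, 13.3 kcal/mol at B3LYP/6-31G(d), 25.1 kcal/mol at M06-2X/6-311+G(d,p), 24.7 kcal/mol at M06-2X/6-31G(d) and 24.0 kcal/mol at ωB97M-V/def2-TZVP.

The solvent comes last. Going from the gas phase to the SMD (solvation model based on density) continuum model of toluene at B3LYP-D3(BJ)/def2-SVP, in electronic energy, moves the barrier, counted from the separated molecules, by 0.2 kcal/mol: the two values count as about the same. Going from the gas phase to the SMD (solvation model based on density) continuum model of acetonitrile at B3LYP-D3(BJ)/def2-SVP, in electronic energy, moves the barrier, counted from the separated molecules, by 0.4 kcal/mol: the two values count as about the same.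

Where does the step lead? The path ends with a reaction energy of -49.3 kcal/mol in electronic energy between the minima at the two ends of the path at ωB97M-V/def2-TZVP//B3LYP-D3(BJ)/def2-SVP in the gas phase. The calculation adds a reaction energy of -46.5 kcal/mol in electronic energy between the separate, relaxed molecules of the two sides at ωB97M-V/def2-TZVP//B3LYP-D3(BJ)/def2-SVP in the gas phase. The blind forecast of -46.0 kcal/mol for the reaction energy in electronic energy between the separate, relaxed molecules of the two sides at ωB97M-V/def2-TZVP//B3LYP-D3(BJ)/def2-SVP in the gas phase proved 0.5 kcal/mol too high, which counts as a hit.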